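The forecaster thought first of a four-electron electrocyclic ring closure. Let us put the structures on the board: the open chain `N[C:5](=[CH2:1])/[CH:9]=[CH:6]\N` on one side, the ring `N[C:5]1=[CH:9][CH:6](N)[CH2:1]1` on the other. C1 is the methylene end, attached to C5, which bears an amino group. C5 is joined to C9, C9 to C6, and C6 bears the other amino group. C6-C1 forms, and with it a ring of four carbon atoms closes. In the drawing C5-C1 drops to a single bond. C5-C9 rises to a double bond. C9-C6 drops to a single bond.

Now the reasoning from the structures alone. The forecaster reasoned that the open form should be the more stable partner of such a pair, so that the closure would run uphill. The forecaster argued that the amino group on C6 would ease the opening direction, which it thought would make the closing barrier higher and later. It reasoned that the nitrogen lone pair on C6 would give up its conjugation with the chain once C6 becomes saturated. The amino group on C5 was expected to stay conjugated on both sides and mostly to stabilise the open form. The forecaster concluded that a delocalised reactant would see its conjugation partly destroyed on closing, and it expected the barrier to be high accordingly. For the geometry, the forecaster pictured the new bond as fairly well developed at the saddle point, with a C6-C1 separation that should lie between a full single bond and the open-chain distance. The transition state was expected to sit toward the product side.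

Let us see what the calculation gives, geometry first. On the course of the path, the path runs in one stage. The reacting atoms form a ring of four atoms at the saddle point, and the calculation gives there a C6-C1 distance of 2.25 Å at the transition state; for reference it gives a C6-C1 distance of 1.59 Å at the product end of the path.

How far along are the bonds? A word on terms: by bond order is meant the Wiberg bond order in the IAO basis, by charge the IAO charge, at B3LYP-D3(BJ)/def2-SVP. The calculation gives a bond order of 0.50 for C6-C1 at the transition state, and C6-C1 stands at 49% of its change in bond order. Around the rest of the ring it gives a bond order of 1.27 for C5-C1, a bond order of 1.47 for C5-C9 and a bond order of 1.25 for C9-C6.

Now we need energies, and a convention for them: unless something else is named, an energy here is an electronic energy at ωB97M-V/def2-TZVP on geometries from B3LYP-D3(BJ)/def2-SVP in the gas phase, and a barrier is counted from the minimum at the reactant end of the path. For the closure the calculation gives a barrier of 51.2 kcal/mol in electronic energy above the minimum at the reactant end of the path at ωB97M-V/def2-TZVP//B3LYP-D3(BJ)/def2-SVP in the gas phase. Across the whole step it gives a reaction energy of 11.4 kcal/mol in electronic energy between the minima at the two ends of the path at ωB97M-V/def2-TZVP//B3LYP-D3(BJ)/def2-SVP in the gas phase.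

We go through the guesses one by one. On the length of the new bond: the blind forecast of 2.15 Å for C6-C1 at the transition state came out 0.10 Å too short, which counts as a hit. On the place of the saddle point along the path: the blind forecast that the transition state would be late does not hold: this is a central transition state. On the height: the blind forecast of 40.0 kcal/mol for the barrier in electronic energy above the minimum at the reactant end of the path at ωB97M-V/def2-TZVP//B3LYP-D3(BJ)/def2-SVP in the gas phase came out 11.2 kcal/mol too low.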